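`C[CH:4]=[C:5]=O.COC(OC)[CH:6]=[O:7]>>COC(OC)[C@@H:6]1[C@H:4](C)[C:5](=O)[O:7]1`

`O=[C:5]=[CH:4]F.COC(OC)[CH:6]=[O:7]>>COC(OC)[C@H:6]1[C@@H:4](F)[C:5](=O)[O:7]1`

Taken from left to right as drawn, the one reaction is a [2+2] cycloaddition of a ketene with a carbonyl compound to a beta-lactone and so is the other.

The single change between the two reactions is the group on C4: a methyl group in the methyl member, a fluorine atom in the fluoro member. The left-hand side of each reaction holds two molecules. One is a ketene, in which C4 is double-bonded to C5 and C5 is double-bonded to an oxygen atom. The other is an aldehyde whose carbonyl group consists of C6 and O7; C6 also bears a carbon atom with two methoxy groups. The right-hand side holds one molecule, a beta-lactone with a four-membered ring. The ring atoms in sequence are C4, C5, O7 and C6. Two bonds are new on the right-hand side: C4-C6 and C5-O7. The double bonds between C4 and C5 and between C6 and O7 are gone: C4-C5 drops to a single bond, and C6-O7 drops to a single bond. The changed group sits directly on an atom whose bonds change. On the left-hand side, C4 carries it beside one hydrogen atom and the double bond to C5. On the right-hand side, C4 carries it as a ring atom bonded to C5 and C6.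

Reactants and products keep their gas-phase structures, and the solvent model is applied to these in a single-point calculation; two reaction energies within 1.0 kcal/mol of each other are too close to call; otherwise the more negative one is named as the lower; a reaction energy is, for both members, the difference between the separate, relaxed molecules of the two sides, left-hand side subtracted from right-hand side; neither the kind of energy nor the level changes: each number is an electronic reaction energy at B3LYP-D3(BJ)/def2-SVP.

Taken in the gas phase, the reaction energy is -38.3 kcal/mol in the methyl member's case and -47.3 kcal/mol in the fluoro member's; the two differ by 9.0 kcal/mol, with the fluoro member the lower.

For the reaction energy in a conductor-like polarizable continuum model of toluene the calculation returns -38.2 kcal/mol for the methyl member and -47.5 kcal/mol for the fluoro member; the difference comes to 9.3 kcal/mol, and the lower value belongs to the fluoro member.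

On paper, the fluoro member's reaction forwards and the methyl member's backwards add up to an exchange, whose energy is the fluoro member's reaction energy less the methyl member's.

Between the gas phase and the conductor-like model of toluene the shifts in reaction energy are +0.1 kcal/mol for the methyl member, -0.2 kcal/mol for the fluoro member; that takes the difference from -9.0 kcal/mol to -9.3 kcal/mol: a change of 0.3 kcal/mol.

For this class the count runs over 461 pairs, which draw on 357 reactions: by size, reaction energies shift by 0.2 kcal/mol in the median and differences change by 0.2 kcal/mol; eight in ten differences change by no more than 0.4 kcal/mol; of 393 pairs with a lower member in the gas phase, that member is still the lower in the conductor-like model of toluene in 387, the other one in none, and the call is too close in 6; this pair is part of that count.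

If the pair is a new one of this class, estimate the difference in the conductor-like model of toluene by the one in the gas phase; eight times out of ten the two lie within 0.4 kcal/mol; of the 393 ranked pairs the ranking survives in 387; in this class one reaction energy alone shifts no more than a difference changes: 0.2 kcal/mol against 0.2 kcal/mol in the median; whether the continuum model is right in itself, these counts do not say.

The rule, applied to this pair, misses by 0.3 kcal/mol, within the 0.4 kcal/mol allowed; the ranking is the same both times: the fluoro member lies lower in the gas phase and in the conductor-like model of toluene.

How often such an estimate holds was counted on some computed cases of the class; for further cases it may hold less often.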